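`[H]/N=C/[C:9](=O)[CH2:2][CH:3](C)C`

Notes to self on the four reacting atoms: C9, C2, C3 and H3 close a ring of four atoms at the saddle point, and every bond that changes lies in that ring. The full step is `[H]/N=C/[C:9](=O)[CH2:2][CH:3](C)C>>C[C:3](C)=[CH2:2].[H]/N=C/[CH:9]=O`.

Reading the reactant `[H]/N=C/[C:9](=O)[CH2:2][CH:3](C)C`: C9 is the carbonyl carbon, bonded to the methylene C2. C2 is bonded to C3, which carries two methyl groups and H3. The imine end hangs on C9 and keeps its bonds throughout.

What has to happen, read off the two sides. C2-C9 breaks, which splits the molecule in two. C3-H3 breaks, and C9-H3 forms, so the hydrogen ends up on the carbonyl carbon. C3-C2 rises to a double bond. The products are the alkene `C=C(C)C` and the aldehyde `[H]/N=C/C=O`.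

Convention for everything below: the level is B3LYP-D3(BJ)/def2-SVP in the gas phase and the energies are given in electronic energy, unless something else is named; a barrier is counted from the minimum at the reactant end of the path. The saddle point and both minima were optimised there, and the remaining levels are single points on those structures.

Questions to keep open while going through the levels. How high is the barrier for moving a hydrogen across this ring? How does the number differ from one level to another? What does the split into two fragments cost in reaction energy?

Start with the geometry's own level, where the calculation finds a barrier in electronic energy above the minimum at the reactant end of the path at B3LYP-D3(BJ)/def2-SVP in the gas phase that comes to 69.3 kcal/mol. The two ends of the path are separated by a 25.1 kcal/mol reaction energy in electronic energy between the minima at the two ends of the path at B3LYP-D3(BJ)/def2-SVP in the gas phase.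

Next, the same functional and basis set minus the dispersion term, which yields a barrier in electronic energy above the minimum at the reactant end of the path at B3LYP/def2-SVP//B3LYP-D3(BJ)/def2-SVP in the gas phase that comes to 70.3 kcal/mol. On the size of that term, at B3LYP-D3(BJ)/def2-SVP, in electronic energy, the D3(BJ) dispersion term moves the barrier, counted from the minimum at the reactant end of the path, by 0.9 kcal/mol, which counts as about the same. The energy of reaction here is a 24.9 kcal/mol reaction energy in electronic energy between the minima at the two ends of the path at B3LYP/def2-SVP//B3LYP-D3(BJ)/def2-SVP in the gas phase.

Then the two single points with the other basis set. One of them has a barrier in electronic energy above the minimum at the reactant end of the path at M06-2X/def2-TZVP//B3LYP-D3(BJ)/def2-SVP in the gas phase that comes to 71.2 kcal/mol. Against the starting level, going from B3LYP-D3(BJ)/def2-SVP to M06-2X/def2-TZVP//B3LYP-D3(BJ)/def2-SVP, in electronic energy in the gas phase, raises the barrier, counted from the minimum at the reactant end of the path, by 1.9 kcal/mol. For the split into fragments I note a 24.8 kcal/mol reaction energy in electronic energy between the minima at the two ends of the path at M06-2X/def2-TZVP//B3LYP-D3(BJ)/def2-SVP in the gas phase.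

For the remaining level the computed values are a barrier in electronic energy above the minimum at the reactant end of the path at ωB97M-V/def2-TZVP//B3LYP-D3(BJ)/def2-SVP in the gas phase that comes to 71.4 kcal/mol and a 25.5 kcal/mol reaction energy in electronic energy between the minima at the two ends of the path at ωB97M-V/def2-TZVP//B3LYP-D3(BJ)/def2-SVP in the gas phase. As for the shift, going from B3LYP-D3(BJ)/def2-SVP to ωB97M-V/def2-TZVP//B3LYP-D3(BJ)/def2-SVP, in electronic energy in the gas phase, raises the barrier, counted from the minimum at the reactant end of the path, by 2.1 kcal/mol.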